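Which bonds have to be made and broken in `COC(=O)[C:7](/[CH:2]=[CH:9]/c1ccc(OC)cc1)=[N+:5]=[N-:4]>>COC(=O)[C:7]1=[CH:2][C@@H:9](c2ccc(OC)cc2)[N:4]=[N:5]1`? Read the labels with me. One bond forms, C9-N4: the terminal nitrogen N4 reaches the far carbon of the vinyl group, C9, which carries the methoxyphenyl group. C2-C7 rises to a double bond. C9-C2 drops to a single bond, and so does C7-N5. As drawn, no bond has to break outright. And what do you get? C7 keeps its ester group and stays joined to N5, and a ring of five atoms closes through C7, C2, C9, N4 and N5. C9 keeps its hydrogen and its methoxyphenyl group and becomes a stereocentre.

As drawn, from left to right, this step is a 1,5-electrocyclisation of a vinyldiazo compound to a 3H-pyrazole.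

You now have two ends of a path and a saddle point between them. The saddle point and the minima on both sides were optimised at B3LYP-D3(BJ)/def2-SVP, and every other level here is a single point on those geometries. That leaves three questions for you. How high is the barrier at each level? Where do the two ends lie relative to each other? And how far does each single point stand from the level that supplied the geometries?

We need a convention for the energies: the level is B3LYP-D3(BJ)/def2-SVP in the gas phase and the energies are given in electronic energy, unless something else is named; a barrier is counted from the minimum at the reactant end of the path. Take the optimising level to start with, which yields a barrier of 26.6 kcal/mol in electronic energy above the minimum at the reactant end of the path at B3LYP-D3(BJ)/def2-SVP in the gas phase. The next single point gives a barrier of 29.4 kcal/mol in electronic energy above the minimum at the reactant end of the path at M06-2X/6-311+G(d,p)//B3LYP-D3(BJ)/def2-SVP in the gas phase. The remaining one arrives at a barrier of 27.5 kcal/mol in electronic energy above the minimum at the reactant end of the path at ωB97M-V/def2-TZVP//B3LYP-D3(BJ)/def2-SVP in the gas phase.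

What about the two ends of the path? Again we start with the optimising level, which yields a reaction energy of 6.6 kcal/mol in electronic energy between the minima at the two ends of the path at B3LYP-D3(BJ)/def2-SVP in the gas phase. The next single point gives a reaction energy of 0.1 kcal/mol in electronic energy between the minima at the two ends of the path at M06-2X/6-311+G(d,p)//B3LYP-D3(BJ)/def2-SVP in the gas phase. The remaining one arrives at a reaction energy of -2.6 kcal/mol in electronic energy between the minima at the two ends of the path at ωB97M-V/def2-TZVP//B3LYP-D3(BJ)/def2-SVP in the gas phase.

Now return to the barrier and take the shifts, in the same order of levels. Set against B3LYP-D3(BJ)/def2-SVP, M06-2X/6-311+G(d,p)//B3LYP-D3(BJ)/def2-SVP raises the barrier, counted from the minimum at the reactant end of the path, by 2.8 kcal/mol, both in electronic energy in the gas phase. Set against B3LYP-D3(BJ)/def2-SVP, ωB97M-V/def2-TZVP//B3LYP-D3(BJ)/def2-SVP moves the barrier, counted from the minimum at the reactant end of the path, by 0.9 kcal/mol, which counts as about the same, both in electronic energy in the gas phase.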